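`C[C:2](=[NH2+])[N:3]([C-:8](C)O)[CH3:5]`

Two bonds carry this rearrangement: C2-C5 forms and C5-N3 breaks. The reactant is `C[C:2](=[NH2+])[N:3]([C-:8](C)O)[CH3:5]`, the product `C[C:2](N)(/[N:3]=[C:8](/C)O)[CH3:5]`. As drawn, C5 is a methyl carbon attached to N3. N3 itself is bonded to C2, the carbon that carries the iminium group with its formal positive charge, and to C8, the carbon that carries a methyl group, a hydroxyl group and the formal negative charge. In the product the methyl group stands on C2, which now holds two methyl groups and an amino group and is still joined to N3. The drawn structures also show that C8-N3 rises to a double bond, and both formal charges are gone. The methyl group therefore moves from one atom to its direct neighbour, and N3 remains attached to both C2 and C8 throughout.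

The drawn structures leave several matters open. How high is the barrier for such a shift of a methyl group between adjacent atoms? Where on the path does the transition state lie? Does the path show one stage or several? How far has each of the two bonds changed at given points between reactant and product?

Two conventions are needed to follow the path. On energies, barriers are counted from the minimum at the reactant end of the path; unless something else is named they are given in electronic energy, in the gas phase, at B3LYP-D3(BJ)/def2-SVP. On bonding, by bond order is meant the Wiberg bond order in the IAO basis.

The place to begin is the reactant end, where the methyl carbon still belongs to N3 and the quantity of interest is its distance to C2. In the computed path, 4% into the stretch of the path in which the bonds change, the electronic energy at B3LYP-D3(BJ)/def2-SVP in the gas phase stands at 28.2 kcal/mol above the minimum at the reactant end of the path; C2-C5 is 2.20 Å long (bond order 0.06), C5-N3 is 1.56 Å long (0.91).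

Next comes the question of how the two bond changes are placed along the path. For the bond to nitrogen, C5-N3 is half changed at 42% of the stretch of the path in which the bonds change. For the new carbon-carbon bond, C2-C5 is half changed at 45% of that stretch. What these two positions imply for a sequence is left open by the calculation, and no claim is made on it in this discussion.

The location of the saddle point is the next matter. According to the calculation, the transition state comes at 40% of that stretch. By a second criterion, judged by how far the bond changes have come, the transition state is central. As for the overall form of the profile, the path runs in one stage.

Beyond the saddle point the thing to look at is the methyl carbon in relation to its two partners, N3 and C2, on the product side of the path. There, 78% into the stretch of the path in which the bonds change, the electronic energy at B3LYP-D3(BJ)/def2-SVP in the gas phase stands at 21.8 kcal/mol above the minimum at the reactant end of the path; C2-C5 is 1.97 Å long (bond order 0.84), C5-N3 is 2.09 Å long (0.06).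

What remains is the height of the climb. The path's own level yields a 45.9 kcal/mol barrier in electronic energy above the minimum at the reactant end of the path at B3LYP-D3(BJ)/def2-SVP in the gas phase. A single-point evaluation on the same geometries returns a 45.9 kcal/mol barrier in electronic energy above the minimum at the reactant end of the path at ωB97M-V/def2-TZVP//B3LYP-D3(BJ)/def2-SVP in the gas phase.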